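The question: how does the step `[H]/[N:9]=[CH:2]/C.C#[C:5][CH2:8][NH:6]CC>>CC[N:6]=[CH2:8].C#[C:5][CH:2](C)[NH2:9]` run, where along it does the transition state lie, and how high is its barrier?

The answer starts from the structures. The imine carbon C2 carries a methyl group and a hydrogen, and it is double-bonded to N9, which carries a hydrogen of its own. In the partner, N6 carries an ethyl group and H6, and it is joined to the methylene carbon C8. That carbon is joined in turn to C5, the inner carbon of the alkyne. On the other side of the arrow, C8 is the methylene end of a new imine whose nitrogen N6 still carries the ethyl group. C2 now holds its methyl group, its hydrogen, the alkyne through C5, and an amino group whose nitrogen N9 bears the former H6.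

Comparing the two sides gives the bonds that change. C2-C5 forms and N9-H6 forms, while C5-C8 breaks and H6-N6 breaks. C8-N6 rises to a double bond, and C2-N9 drops to a single bond. The reacting atoms N9, H6, N6, C8, C5 and C2 form a ring of six atoms at the transition state.

From the structures one would expect the passage of a hydrogen from one nitrogen to the other to be easy, with N9 as a basic acceptor. Cleaving a carbon-carbon single bond while N6 becomes an imine nitrogen should be costly. The forecaster reasoned that H6 should travel toward N9 before the carbon framework reorganizes, on the mistaken premise that the lone pair on N6 would be released only as N6 lost its hydrogen; this neutral amine nitrogen already has a free lone pair. The forecaster judged that breaking C5-C8 would dominate the barrier, so the transition state should be late. The forecaster reasoned that this uncatalysed cleavage would fix the height of the barrier. The forecaster inferred that the gap between the hydrogen motion and the carbon reorganization would give a path in two stages.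

Now the path itself. Unless something else is named, an energy here is an electronic energy at B3LYP-D3(BJ)/def2-SVP in the gas phase, and a barrier is counted from the complex of the two partners. The charges are IAO charges and the bond orders are of Wiberg's kind, in the IAO basis.

On the climb, the place to look is the pair of forming bonds C2-C5 and N9-H6 beside the breaking bonds C5-C8 and H6-N6. 25% into the stretch of the path in which the bonds change, the electronic energy at B3LYP-D3(BJ)/def2-SVP in the gas phase stands at 35.4 kcal/mol above the complex of the two partners; C2-C5 is 2.02 Å long (bond order 0.28), N9-H6 is 1.67 Å long (0.14), C5-C8 is 1.56 Å long (0.92), H6-N6 is 1.04 Å long (0.77).

Where does the transition state lie? The transition state lies at 48% of the stretch of the path in which the bonds change. What do the same four bonds look like at the saddle point? 48% into the stretch of the path in which the bonds change, the electronic energy at B3LYP-D3(BJ)/def2-SVP in the gas phase stands at 51.1 kcal/mol above the complex of the two partners; C2-C5 is 1.78 Å long (bond order 0.63), N9-H6 is 1.24 Å long (0.49), C5-C8 is 1.70 Å long (0.72), H6-N6 is 1.30 Å long (0.43). How far has each of them come there? C2-C5 is further along than C5-C8 at the transition state. H6-N6 is further along than C5-C8 at the transition state, and N9-H6 is further along than C5-C8 at the transition state. H6-N6 and N9-H6 are about equally far along at the transition state. The blind forecast that the transition state would be late does not hold: judged by how far the bond changes have come, the transition state is central.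

The height of the saddle is the next thing to settle. The calculation gives a barrier in electronic energy above the complex of the two partners at B3LYP-D3(BJ)/def2-SVP in the gas phase that comes to 51.1 kcal/mol. Beside it stands a barrier in electronic energy above the complex of the two partners at ωB97M-V/def2-TZVP//B3LYP-D3(BJ)/def2-SVP in the gas phase that comes to 62.4 kcal/mol. On the height, the blind forecast of 37.0 kcal/mol for the barrier in electronic energy above the complex of the two partners at B3LYP-D3(BJ)/def2-SVP in the gas phase came out 14.1 kcal/mol too low.

What remains is the sequence of the bond changes. For the transfer of H6, H6-N6 reaches half of its change at 47% of the stretch of the path in which the bonds change, and N9-H6 reaches half of its change at 47% of that stretch. Along the path H6-N6 and N9-H6 change together. In the carbon framework, C2-C5 reaches half of its change at 40% of the stretch of the path in which the bonds change, and C5-C8 reaches half of its change at 63% of that stretch. Along the path C5-C8 lags behind C2-C5. Along the path N9-H6 changes before C5-C8. Setting the departing hydrogen against the carbon-carbon cleavage: the blind forecast that H6-N6 would change before C5-C8 along the path holds: along the path C5-C8 lags behind H6-N6. The forecast that the path would run in two stages does not hold: along the path the bonds change in one stage.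

On the far side of the saddle, the same four bonds are the ones to read once more. 76% into the stretch of the path in which the bonds change, the electronic energy at B3LYP-D3(BJ)/def2-SVP in the gas phase stands at 35.6 kcal/mol above the complex of the two partners; C2-C5 is 1.57 Å long (bond order 0.91), N9-H6 is 1.04 Å long (0.80), C5-C8 is 1.99 Å long (0.32), H6-N6 is 1.73 Å long (0.12). The point at 76% of that stretch is not the path's end: its energy stands 34.6 kcal/mol above the minimum at the product end of the path. The step has a reaction energy in electronic energy between the minima at the two ends of the path at B3LYP-D3(BJ)/def2-SVP in the gas phase that comes to 1.0 kcal/mol.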